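`FC(F)(F)[C:9]#[N+:5][S-:1].CC[C:8](C1CC1)=[O:4]`

A trifluoromethyl group sits on C9 of the nitrile sulfide, and C9 is joined by a triple bond to N5, which carries the formal positive charge and bears S1, the atom with the formal negative charge. An ethyl group and a cyclopropyl group sit on C8 of the ketone, and C8 is joined by a double bond to O4. The reaction as drawn is `FC(F)(F)[C:9]#[N+:5][S-:1].CC[C:8](C1CC1)=[O:4]>>CC[C@:8]1(C2CC2)[S:1][N:5]=[C:9](C(F)(F)F)[O:4]1`. The step drawn here, read from left to right, is a 1,3-dipolar cycloaddition of a nitrile sulfide to a carbonyl group. The nitrile sulfide brings the chain of C9, N5 and S1 to the step, with C9 and S1 as its two ends, and the ketone brings C8 and O4. Two bonds form between the molecules. C9-O4 joins the carbon end of the chain to the ketone oxygen, and S1-C8 joins the sulfur end of the chain to the ketone carbon. No bond breaks as drawn. Within the chain, C9-N5 drops from a triple to a double bond, and within the ketone, O4-C8 drops to a single bond. The ethyl group, the cyclopropyl group and the trifluoromethyl group stay on the atoms that carry them in the reactants. The product holds a new five-membered ring of C8, S1, N5, C9 and O4 and carries no formal charges. In it, C9 bears O4 and the trifluoromethyl group and keeps its double bond to N5, while C8 bears four different substituents, O4, S1, the ethyl group and the cyclopropyl group, and is a stereocentre. On geometries from B3LYP-D3(BJ)/def2-SVP throughout: electronic energies in the gas phase, with barriers from the separated molecules. At B3LYP-D3(BJ)/def2-SVP this step's barrier is 3.7 kcal/mol, at ωB97M-V/def2-TZVP 6.6 kcal/mol: a move by +2.9 kcal/mol. For that change the class's median is +2.8 kcal/mol over 42 steps computed alike; eight of ten lie between +2.0 kcal/mol and +3.9 kcal/mol; this step lies inside that span. In eight of ten or more of these steps the class's median, added to the barrier at B3LYP-D3(BJ)/def2-SVP, gave the barrier at ωB97M-V/def2-TZVP to within 1.1 kcal/mol: on a next step of the class computed alike allow for that much. For this step the sum is 6.5 kcal/mol and the barrier at ωB97M-V/def2-TZVP 6.6 kcal/mol: 0.1 kcal/mol apart, within the allowance; without the median added the miss is 2.9 kcal/mol; this step is itself among the 42 steps counted.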